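In the reaction `C/[N:2]=[CH:3]/[CH:9]=[CH:7]\[O:4][C:6](=O)N1CCCC1>>C[N:2](/[CH:3]=[CH:9]\[CH:7]=[O:4])[C:6](=O)N1CCCC1`, a methyl group sits on the imine nitrogen N2, and N2 is double-bonded to C3, which carries one hydrogen. C3 is joined to C9, and C9 is double-bonded to C7, a carbon that carries one hydrogen and the oxygen O4. N2 and O4 stand at the two ends of this three-carbon chain. O4 links the chain to C6, the carbonyl carbon of a carbamate. Besides O4 and its carbonyl oxygen, C6 carries a nitrogen. That nitrogen belongs to a saturated ring of five atoms, a pyrrolidine. In the reaction, N2-C6 forms and O4-C6 breaks, which moves C6, with its carbonyl oxygen and its pyrrolidine ring, from O4 to N2. Along the chain, N2-C3 drops to a single bond, C3-C9 rises to a double bond, C9-C7 drops to a single bond and C7-O4 rises to a double bond. The product has an aldehyde at C7 and a urea at C6: N2 now bears the methyl group, C3 and C6, and C6 bears two nitrogens beside its carbonyl oxygen.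

As drawn, this reaction is a 1,5-shift of an acyl group from oxygen to nitrogen; a card (a summary in numbers, counted over reactions of one class) of that class is counted over 36 such reactions that we have computed ourselves; these reactions all start from a 3-(methylimino)prop-1-enyl carboxylate, carbonate, carbamate or thiocarbonate, a 3-(methylimino)prop-1-enyl acetate with a group at position 2, a 3-iminoprop-1-enyl acetate with a carbon group other than methyl on nitrogen, or a 3-(methylimino)prop-1-enyl carboxylate with methyl at position 1 (the carbon that bears oxygen) and a carbon group at position 3 (the imine carbon). At ωB97M-V/def2-TZVP//B3LYP-D3(BJ)/def2-SVP in the gas phase, all energies are electronic; a barrier counts from the minimum at the reactant end of the path. The card's median barrier is 10.2 kcal/mol, and eight of ten of its barriers lie between 7.3 kcal/mol and 15.5 kcal/mol. The card's test on itself: each member is left out in turn and given the median of the others; the mean absolute error is 2.1 kcal/mol, and 58% of the estimates lie within two kcal/mol. Estimated from the other members alone, this reaction's barrier is 10.1 kcal/mol. Computed, this reaction's barrier comes to 17.8 kcal/mol. Against the card's middle eight tenths this barrier lies over the span's upper end. By 7.7 kcal/mol the estimate is too low: a miss larger than the card's mean error, 2.1 kcal/mol. At the saddle point, for N2-C6 eight of ten of the card's reactions have 1.83 Å to 1.88 Å, the card estimates 1.84 Å, and the calculation gives 1.81 Å; for O4-C6 eight of ten of the card's reactions have 1.50 Å to 1.60 Å, the card estimates 1.54 Å, and the calculation gives 1.61 Å.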